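Which bonds have to be made and broken in `COC(=O)C[N+:9](=[CH2:7])[O-:1].N#C[C:2](C#N)=[CH2:8]>>COC(=O)C[N:9]1[CH2:7][CH2:8][C:2](C#N)(C#N)[O:1]1`, between which labelled atoms, and how far does the calculated barrier of this step depend on the kind of calculation?

The step drawn here, read from left to right, is a 1,3-dipolar cycloaddition of a nitrone to an alkene.

Start with the bonds to be made. Two bonds form, C7-C8 and O1-C2, and each of them joins an atom of the nitrone to an atom of the alkene. Now look at the bonds that give way. The C7-N9 bond is a double bond in the nitrone, and it drops to a single bond. The C8-C2 bond is a double bond in the alkene, and it drops to a single bond as well. As drawn, each of these two pairs of atoms stays joined, and the N9-O1 bond is a single line on both sides of the arrow.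

Next, see what sits at each reacting atom. The nitrone offers a chain of three atoms, C7, N9 and O1. C7 is a methylene end with two hydrogens, N9 carries the formal positive charge and O1 the formal negative charge. N9 also bears a methylene group that leads on to a methyl ester. The alkene has C8, a methylene end with two hydrogens, and C2, which carries two cyano groups. The pairing as drawn joins the two methylene ends, and it joins the nitrone oxygen to the carbon with the cyano groups.

The product carries no formal charges. What is new in it is a saturated ring of five atoms, with N9 and O1 adjacent, and C2 now bears O1, C8 and both cyano groups.

Barriers from the complex of the two partners, in electronic energy, in the gas phase, on geometries optimised at B3LYP-D3(BJ)/def2-SVP. A complex of the two molecules lies 13.6 kcal/mol below them at B3LYP-D3(BJ)/def2-SVP, and the saddle point 6.7 kcal/mol below them: counted from the separated molecules the barrier would be negative, so the barriers here count from the complex. The depth of the complex is no sharp number here: in a double-zeta basis close partners borrow each other's basis functions, and that lowers both the complex and the transition state by a few kcal/mol against the separated molecules. This step's barrier is 6.9 kcal/mol at B3LYP-D3(BJ)/def2-SVP and 11.6 kcal/mol at ωB97M-V/def2-TZVP: it moves by +4.7 kcal/mol. Of its class 386 steps are computed alike: for them that move has a median of +2.8 kcal/mol, and eight of ten lie between +1.4 kcal/mol and +4.1 kcal/mol: this step lies over the upper end of that span. In eight of ten or more of these steps the class's median, added to the barrier at B3LYP-D3(BJ)/def2-SVP, gave the barrier at ωB97M-V/def2-TZVP to within 1.4 kcal/mol: on a next step of the class computed alike allow for that much. This step's own sum, 9.7 kcal/mol, misses its barrier at ωB97M-V/def2-TZVP by 1.9 kcal/mol: more than the allowance; without the median added the miss is 4.7 kcal/mol; this step is itself among the 386 steps counted.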